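`C[C:1](=O)[O:7]/[C:8](C)=[C:2](/C1CC1)[C:5](C(F)(F)F)=[O:4]`

Three substituents can be read off the drawn structures, a methyl group on C8, a cyclopropyl group on C2 and a trifluoromethyl group on C5, in the reaction `C[C:1](=O)[O:7]/[C:8](C)=[C:2](/C1CC1)[C:5](C(F)(F)F)=[O:4]>>C[C:1](=O)[O:4]/[C:5](C(F)(F)F)=[C:2](/C1CC1)[C:8](C)=[O:7]`. The step drawn here, read from left to right, is a 1,5-shift of an acyl group between the two oxygens of an enol ester of a 1,3-dicarbonyl compound. In the reactant, C8 and C2 are joined by a double bond, and C8 carries O7 as well as its methyl group. O7 is the ester oxygen: it links C8 to C1, the carbonyl carbon of an acetyl group, which carries a methyl group and a doubly bonded oxygen of its own. C2 bears the cyclopropyl group and is joined by a single bond to C5, a ketone carbon that holds the trifluoromethyl group and is doubly bonded to O4. As drawn, O7 and C5 stand on the same side of the double bond between C8 and C2, with the cyclopropyl group on the other side. Three carbons, C8, C2 and C5, lie between O7 and O4. The acetyl group changes its oxygen partner: O4-C1 forms and O7-C1 breaks. Along the chain of atoms from O4 to O7, four bonds change order in the same step: C5-C2 rises to a double bond, C2-C8 drops to a single bond, C8-O7 rises to a double bond and O4-C5 drops to a single bond. What is new in the product is the enol ester at the other end of the chain: O4 now bears the acetyl group, C5 keeps the trifluoromethyl group on its new double bond to C2, with O4 and C8 on the same side, and C8, still bearing its methyl group, is a ketone carbon doubly bonded to O7.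

Barriers from the reactant at its lowest located minimum, in electronic energy, in the gas phase, on geometries optimised at B3LYP-D3(BJ)/def2-SVP. At B3LYP/def2-SVP this step's barrier is 13.1 kcal/mol, at B3LYP-D3(BJ)/def2-SVP 13.1 kcal/mol: a move by 0.0 kcal/mol. The 208 steps of its class computed alike show -0.1 kcal/mol in the median for that change, eight of ten between -1.8 kcal/mol and +0.3 kcal/mol: this step lies inside that span. A small median move, -0.1 kcal/mol: what counts on a next step of this class computed alike is the allowance, 1.7 kcal/mol around the barrier at B3LYP/def2-SVP with the median added: it held in eight of ten or more of these steps. For this step too the sum came within the allowance: 13.0 kcal/mol, 0.1 kcal/mol from its barrier at B3LYP-D3(BJ)/def2-SVP; with nothing added the two barriers lie 0.0 kcal/mol apart; this step is itself among the 208 steps counted.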